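`C[Si](C)(C)[N:1]=[N+:9]=[N-:4].C[CH:7]=[CH2:2]>>C[Si](C)(C)[N:1]1[N:9]=[N:4][CH2:2][C@H:7]1C`

`FC(F)(F)c1ccc([N:1]=[N+:9]=[N-:4])cc1.C[CH:7]=[CH2:2]>>C[C@@H:7]1[N:1](c2ccc(C(F)(F)F)cc2)[N:9]=[N:4][CH2:2]1`

Read from left to right, both reactions drawn here are of one class: each is a 1,3-dipolar cycloaddition of an azide to an alkene.

The single change between the two structures is the group on N1. The trimethylsilyl member has a silicon atom bonded to N1, and that silicon carries three methyl groups. The 4-(trifluoromethyl)phenyl member has a benzene ring bonded to N1 through one ring carbon, with a trifluoromethyl group at the para position of that ring. N1 is a reacting atom, so the changed group stands directly on an atom that acquires a new bond. The rest of the drawing is common to both members. Each azide is a chain of three nitrogen atoms, N1, N9 and N4, joined by double bonds, with a formal positive charge on the central N9 and a formal negative charge on the terminal N4. The partner in both reactions is propene, with a methyl group on C7 and a terminal methylene carbon, C2, joined to C7 by the double bond. Two bonds form: N1-C7 and N4-C2. N1-N9 drops to a single bond, and C7-C2 drops to a single bond. No bond is drawn as breaking. Each product is a neutral five-membered ring, a triazoline, with the atoms in the sequence N1, N9, N4, C2, C7. Its one ring double bond joins N9 and N4, its methyl group stands on C7, and its N1 keeps the changed group.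

Two barriers that lie 1.0 kcal/mol or less apart count as too close to call; the two barriers have the same kind of zero: the separated molecules; electronic energy and the level B3LYP-D3(BJ)/def2-SVP apply to every barrier here; the energies in both media rest on the geometries optimised in the gas phase. The trimethylsilyl member comes to a barrier of 17.2 kcal/mol in the gas phase, the 4-(trifluoromethyl)phenyl member to one of 12.2 kcal/mol; the 4-(trifluoromethyl)phenyl member's is the lower by 5.0 kcal/mol. In a conductor-like polarizable continuum model of acetonitrile the calculation gives 18.1 kcal/mol for the trimethylsilyl member and 13.0 kcal/mol for the 4-(trifluoromethyl)phenyl member; the gap is 5.1 kcal/mol, and the lower barrier is the 4-(trifluoromethyl)phenyl member's. With the change of medium the trimethylsilyl member's barrier moves by +0.9 kcal/mol and the 4-(trifluoromethyl)phenyl member's by +0.8 kcal/mol; the gap between the two, counted as the 4-(trifluoromethyl)phenyl member's barrier less the trimethylsilyl member's, changes from -5.0 kcal/mol to -5.1 kcal/mol, by 0.1 kcal/mol. Over 490 counted pairs, made of 505 reactions of this class, a gap moves by 0.5 kcal/mol in the median where a barrier moves by 1.4 kcal/mol (sizes alone), and by 1.1 kcal/mol or less in eight pairs of ten; of the 278 pairs whose gap is called in the gas phase, the order in the conductor-like model of acetonitrile is the same in 228, the reverse in none and too close to call in 50; this pair is one of those counted. With a further pair of the class in view, the gap in the gas phase stands for the gap in the conductor-like model of acetonitrile, give or take 1.1 kcal/mol in eight cases of ten; a barrier by itself moves by 1.4 kcal/mol in the median, at least twice as far as a gap (0.5 kcal/mol); how true the continuum model is lies outside these numbers. With 0.1 kcal/mol, the move of this pair's gap lies within the allowance of 1.1 kcal/mol; the order of the two holds, with the 4-(trifluoromethyl)phenyl member the lower in the gas phase as in the conductor-like model of acetonitrile.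

How often such an estimate holds was counted on some computed cases of the class; for further cases it may hold less often.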